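`[CH:3]#[N+:1][CH2-:9].FC(F)(F)[C:8]#[N:7]>>FC(F)(F)[C:8]1=[N:7][CH2:9][N:1]=[CH:3]1`

`[CH:3]#[N+:1][CH2-:9].Fc1cc(F)cc([C:8]#[N:7])c1>>Fc1cc(F)cc([C:8]2=[N:7][CH2:9][N:1]=[CH:3]2)c1`

The pair shown is made of two reactions of a single class: from left to right as drawn, a 1,3-dipolar cycloaddition of a nitrile ylide to a cyano group each time.

The trifluoromethyl member and the 3,5-difluorophenyl member have the same ylide on the left-hand side: a chain of three atoms in which N1, with a formal positive charge, is triple-bonded to the terminal carbon C3 and singly bonded to C9, a methylene end with a formal negative charge. Its partner on that side is a molecule with a cyano group, C8 triple-bonded to N7. On the right-hand side stands one neutral molecule with a five-membered ring, running C3, C8, N7, C9, N1 and back to C3. Two bonds are new, C3-C8 and C9-N7, and they close this ring. C8-N7 is drawn as a double bond on the right-hand side, and the ylide's triple bond is a double bond in the ring as well. No link between two atoms is gone; the formal charges are. The one group that differs sits on C8 on both sides, and C8 is an atom whose bonds change. In the trifluoromethyl member, C8 carries the trifluoromethyl group, with three fluorine atoms on the carbon bonded to C8. In the 3,5-difluorophenyl member, C8 carries the 3,5-difluorophenyl group through a ring carbon, and the two fluorine atoms stand on the ring carbons meta to that one.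

Lower means further towards the negative; at 1.0 kcal/mol or less apart, two reaction energies are too close to call; the four reaction energies are electronic energies, computed at B3LYP-D3(BJ)/def2-SVP; a reaction energy is, for both members, the difference between the separate, relaxed molecules of the two sides, left-hand side subtracted from right-hand side; structures are not part of the comparison: reactants and products are the gas-phase ones in both media. The trifluoromethyl member's reaction energy in the gas phase amounts to -70.2 kcal/mol, the 3,5-difluorophenyl member's to -63.9 kcal/mol; the difference comes to 6.3 kcal/mol, and the lower value belongs to the trifluoromethyl member. In a conductor-like polarizable continuum model of toluene the reaction energy of the trifluoromethyl member is -70.5 kcal/mol and that of the 3,5-difluorophenyl member -62.9 kcal/mol; the two differ by 7.6 kcal/mol, with the trifluoromethyl member the lower. The difference, the 3,5-difluorophenyl member's reaction energy less the trifluoromethyl member's, is itself a reaction energy: that of a formal exchange, the 3,5-difluorophenyl member's reaction run forwards and the trifluoromethyl member's run backwards. As the medium changes, the trifluoromethyl member's reaction energy shifts by -0.3 kcal/mol, the 3,5-difluorophenyl member's by +1.0 kcal/mol; the difference was +6.3 kcal/mol and becomes +7.6 kcal/mol: a change of 1.3 kcal/mol. For 38 pairs from 30 reactions of the class, the median sizes are 1.2 kcal/mol for the shift of a reaction energy and 0.2 kcal/mol for the change of a difference; in eight pairs out of ten the change stays at 1.0 kcal/mol or less; 27 pairs can be ranked in the gas phase, and in the conductor-like model of toluene the ranking is unchanged in 24, reversed in none and lost, as too close, in 3; that count includes this pair. If a further pair from the class is to be judged, take the difference in the conductor-like model of toluene to be its value in the gas phase: within 1.0 kcal/mol of that value eight times out of ten; the lower member stays the lower in 24 of 27 pairs that can be ranked; the 0.2 kcal/mol of a difference compares with 1.2 kcal/mol for a reaction energy on its own: at least double; the 1.0 kcal/mol reflects how the differences scatter, not how accurate the continuum model is. In this pair the difference changes by 1.3 kcal/mol, outside the rule's 1.0 kcal/mol; the ranking is the same both times: the trifluoromethyl member lies lower in the gas phase and in the conductor-like model of toluene.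

How often such an estimate holds was counted on some computed cases of the class; for further cases it may hold less often.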